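`COC(=O)[c:4]1[n:3][n:1][n:7](-c2cccc(C#N)c2)[n:2]1`

Two groups stand on the ring of the starting molecule: a methyl ester group on the ring carbon C4, and on the ring nitrogen N7 a benzene ring that carries a cyano group meta to the point of attachment. The reaction as drawn is `COC(=O)[c:4]1[n:3][n:1][n:7](-c2cccc(C#N)c2)[n:2]1>>COC(=O)[C:4]#[N+:2][N-:7]c1cccc(C#N)c1.[N:3]#[N:1]`. As drawn, from left to right, this step is a loss of dinitrogen from a 2-substituted tetrazole to a nitrile imine.

The left side holds one molecule, built on a five-membered ring of one carbon and four nitrogens. The right side holds two molecules: the nitrile imine, which is open-chain, and dinitrogen. Around the ring, the order of atoms is C4, N3, N1, N7, N2, with N2 bonded back to C4. Note that N2 here is the label of one ring atom, and the gas molecule carries the labels N1 and N3. Two ring bonds break: C4-N3 and N7-N1. These two breaks cut the ring on either side of the pair N3 and N1, which are already bonded to each other in the ring. In dinitrogen, N1-N3 is drawn as a triple bond. The remaining ring atoms make up the three-atom chain of the nitrile imine, with C4 at the end that bears the ester group and N7 at the end that bears the benzene ring. C4-N2 is drawn as a triple bond in that chain. The tetrazole is drawn with no formal charges. In the nitrile imine, N2 carries a formal positive charge and N7 a formal negative charge.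

The class is one in which one molecule becomes two; everything here is at B3LYP-D3(BJ)/def2-SVP in the gas phase, the geometries and harmonic frequencies too; both reaction energies are differences between the separate, relaxed molecules of the two sides, product side less reactant side. In electronic energy the reaction energy is 16.4 kcal/mol, with zero-point energy 11.7 kcal/mol: this step's correction comes to -4.7 kcal/mol. Zero-point energy is what vibrations hold even at absolute zero; where one molecule splits, some of its vibrations turn into translation and rotation of the two parts, which takes from the product side's zero-point energy. Taking every class together, over 8,144 computed steps in which one molecule becomes two, none larger than 24 non-hydrogen atoms, the middle one of the corrections is -3.8 kcal/mol; four in five stay between -5.0 kcal/mol and -2.4 kcal/mol; for a step whose class is not counted, that gives: electronic reaction energy less 3.8 kcal/mol, margin 1.4 kcal/mol. The 274 steps counted for this class have their median correction at -5.2 kcal/mol, and four in five of the corrections lie between -5.4 kcal/mol and -4.8 kcal/mol; this step lies over that range. With the class known, take 5.2 kcal/mol off a further step's electronic reaction energy to get the one with zero-point energy, with a margin of 0.4 kcal/mol, as far as that range reaches from the median; it is the correction's spread that the margin measures: how accurate the reaction energy is at this level is another matter. This step by the coarser rule: 12.6 kcal/mol, against 11.7 kcal/mol from the calculation, a gap of 0.9 kcal/mol, inside that rule's margin of 1.4 kcal/mol. By the class's median, 16.4 kcal/mol less 5.2 kcal/mol, the estimate for this step is 11.2 kcal/mol: a gap of 0.5 kcal/mol to the computed 11.7 kcal/mol, outside the class's margin of 0.4 kcal/mol; on this step the class's rule is the closer of the two.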